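What stands on the reacting atoms? The azido group of `[N-:4]=[N+:2]=[N:5][c:6]1[n:8]cc(C(F)(F)F)s1` is attached to C6, the ring carbon between the ring sulfur and N8. Its chain runs N5, N2, N4: N5 is the atom joined to C6, N2 carries the formal plus charge, and N4, the free end of the chain, carries the formal minus charge. N8 is the ring nitrogen of the thiazole, and its other neighbour is the ring carbon that bears a hydrogen. The trifluoromethyl group stands on the remaining ring carbon, the one next to sulfur, and it is bonded to none of the labelled atoms.

What does the drawing ask of these atoms? The reaction as drawn is `FC(F)(F)c1c[n:8][c:6]([N:5]=[N+:2]=[N-:4])s1>>FC(F)(F)c1c[n:8]2[n:4][n:2][n:5][c:6]2s1`. The left side has one five-membered ring, made of three carbons, N8 and sulfur. The right side has two five-membered rings that share the bond between C6 and N8. The new ring is a tetrazole, made of C6, N5, N2, N4 and N8: one carbon and four nitrogens. No atom leaves and none comes in, so the two sides are isomers.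

Which bonds are touched? One bond on the right has no counterpart on the left: N8-N4, which joins the free end of the chain to the ring nitrogen. Nothing breaks as drawn. N5 stays joined to N2, and N2 stays joined to N4. In a Kekulé drawing of the right side, C6-N5 rises to a double bond, and C6-N8 and N5-N2 drop to single bonds. N8 then has three ring bonds, to C6, to N4 and to the carbon that bears the hydrogen. The formal charges of the azido group are gone, and every atom on the right is neutral as drawn.

How high is the saddle point between these two structures?

Energies are electronic, at B3LYP-D3(BJ)/def2-SVP; the barrier is counted from the minimum at the reactant end of the path; each number in a solvent rests on single points at the gas-phase geometries and is set against the gas phase; 0.5 kcal/mol or less counts as about the same. The calculation gives this ring closure a barrier of 25.1 kcal/mol in the gas phase.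

In acetonitrile the conductor-like model lowers the barrier by 0.7 kcal/mol and SMD lowers it by 1.3 kcal/mol. In toluene the conductor-like model lowers the barrier by 0.3 kcal/mol and SMD lowers it by 0.9 kcal/mol: the first counts as about the same as in the gas phase. In the conductor-like model the barrier comes out about the same in acetonitrile and in toluene: 0.4 kcal/mol apart.

The charges are IAO charges. The labelled atoms are the three nitrogens N5, N2 and N4 of the azido group with the ring atoms C6 and N8, and at them N8-N4 forms, C6-N5 gains double-bond character, C6-N8 and N5-N2 drop to single bonds and N2-N4 changes only in its computed bond order. At the transition state the labelled atoms bear 0.39 e less charge, signs aside, than at the reactant end of the path. Of every 100 steps computed alike whose labelled atoms bear over 0.10 e less charge, signs aside, at the transition state, acetonitrile in the conductor-like model lowers the barrier in 31, leaves it about the same in 36 and raises it in 33: this step is one of the 31 with the lower barrier; in SMD acetonitrile lowers this step's barrier.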